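The groups at the reacting atoms can be read off the labelled equation `[CH2:5]=[O+:4][O-:7].CC(=O)/[CH:3]=[CH:9]/[N:8](C)C>>CC(=O)[C@@H:3]1[O:7][O:4][CH2:5][C@H:9]1[N:8](C)C`. The step drawn here, read from left to right, is a 1,3-dipolar cycloaddition of a carbonyl oxide to an alkene.

The alkene partner is `CC(=O)/[CH:3]=[CH:9]/[N:8](C)C`. Its double bond joins C3 and C9, and each of these two carbons carries one hydrogen. C3 bears an acetyl group, attached through the carbonyl carbon of that group. C9 bears a dimethylamino group, attached through N8, and this nitrogen holds two methyl groups. The double bond is drawn trans, with the acetyl group on one side and the dimethylamino group on the other. The second partner, the carbonyl oxide `[CH2:5]=[O+:4][O-:7]`, is a chain of three atoms: the methylene carbon C5, the central oxygen O4 and the terminal oxygen O7. C5 carries two hydrogens and no other substituent, and it is double-bonded to O4. O4 has a formal positive charge and O7 a formal negative charge.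

In this step, C5 bonds to the carbon that bears the dimethylamino group, and O7 bonds to the carbon that bears the acetyl group. Two bonds form: C5-C9 and O7-C3. C5-O4 drops to a single bond, and C9-C3 drops to a single bond. O4 and O7 stay bonded to each other. The product is `CC(=O)[C@@H:3]1[O:7][O:4][CH2:5][C@H:9]1[N:8](C)C`. It has a five-membered ring made of C3, O7, O4, C5 and C9, with its two oxygens adjacent, and it bears no formal charge. The acetyl group stays on C3 and lies outside the ring, with its carbonyl group drawn intact. The dimethylamino group stays on C9, also outside the ring. C3 and C9 are neighbouring ring carbons, each with one hydrogen, and each is drawn as a stereocentre with a defined configuration. C5 is now the methylene member of the ring, flanked by O4 and C9. The transition state of this step has the endo shape, and in it the acetyl carbonyl group is s-cis to the reacting C9-C3 double bond.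

How far a bond has come means the share that it has made of its change in Wiberg bond order between the path's two ends; energies are electronic, at B3LYP-D3(BJ)/def2-SVP, in the gas phase, counted from the complex of the two partners. 10.2 kcal/mol is the barrier, -39.2 kcal/mol the reaction energy. At the saddle point C5-C9 measures 2.18 Å (bond order 0.35) and O7-C3 measures 2.26 Å (bond order 0.24). On the mean the two forming bonds have come 30% of their way at the saddle point; the 66 steps of its class computed alike show a median of 21%, eight of ten between 17% and 27%: this step lies over the upper end of that span. Halved at the median of their reaction energies, -52.5 kcal/mol, these steps show a median of 20% at the saddle points of the more downhill half and of 25% in the other half: in this class the bonds have come less far at the saddle points of the more downhill steps; this step is of the less downhill half. Its class beside two others computed alike, in the order of their median reaction energies; each gives that median and the median of how far the bonds have come at the saddle points: this step's own class, 66 steps: -52.5 kcal/mol, 21%; 49 steps of the kind a 1,3-dipolar cycloaddition of a diazo compound to a thiocarbonyl group: -23.1 kcal/mol, 31%; 307 steps of the kind a loss of carbon monoxide from a furan-2,3-dione to an alpha-oxoketene: +19.0 kcal/mol, 68%. On a next step of this step's class allow for 6 points to either side of the class's median: eight of ten or more of its steps lie within that; less far the more downhill that next step is. For steps much like this one the more reliable ωB97M-V/def2-TZVP puts the reaction energy about 7 kcal/mol lower than B3LYP-D3(BJ)/def2-SVP does, which would make it about -46 kcal/mol for this step. At ωB97M-V/def2-TZVP the median reaction energy for this step's class would be about -58 kcal/mol in place of -52.5 kcal/mol. At ωB97M-V/def2-TZVP the median reaction energy for the 1,3-dipolar cycloaddition of a diazo compound to a thiocarbonyl group would be about -31 kcal/mol in place of -23.1 kcal/mol.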